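In the step `CC(C)=[C:6](N)[CH2:5][C-:7]=[NH2+:8]>>CC(C)=[C:6](N)[C:7]([NH2:8])=[CH2:5]`, C6 bears an amino group and a double bond to a carbon that carries two methyl groups, and its remaining bond runs to the methylene carbon C5. C5 links C6 to C7, and C7 bears a formal negative charge and a double bond to N8, a nitrogen with two hydrogens and a formal positive charge. A carbon-carbon bond forms, a carbon-carbon bond breaks, a carbon-carbon single bond becomes a double bond and a carbon-nitrogen double bond becomes a single bond: this step and the other members of its class, steps that start from one molecule, taken from a public data set and computed anew, share this pattern of bonds. For the class it counts which bonds change and which of them share an atom, nothing else in the molecule; no member has more than 9 non-hydrogen atoms. The reactant is a single branched open chain of eight non-hydrogen atoms, and its two formal charges stand on adjacent atoms, which leaves the molecule neutral overall. As drawn, C5 is bonded to both C6 and C7, while C6 and C7 share no bond. C6-C7 forms and C6-C5 breaks, so C6 exchanges C5 for C7 as its partner on the chain. In the same step C7-C5 rises to a double bond and C7-N8 drops to a single bond. New in the product `[CH2:5]=[C:7]([NH2:8])[C:6](N)=C(C)C` is a chain in which the C6-C7 bond stands between two carbon-carbon double bonds; C5 is now a methylene end doubly bonded to C7, and N8 is an amino group on C7, which gives C6 and C7 one amino group each. The product carries no formal charges. At the saddle point C5, C6 and C7 form a three-membered ring, and N8 lies outside it. One level throughout, B3LYP-D3(BJ)/def2-SVP, geometries and harmonic frequencies included; 298.15 K, an ideal gas at 1 atm; in this class one molecule passes through the saddle point; each barrier is taken from the minimum at the reactant end of the path. A free energy of activation holds more than the electronic barrier: the changes in zero-point energy and thermal enthalpy, and the entropy change times minus the temperature. In electronic energy the barrier is 33.3 kcal/mol, in free energy 33.7 kcal/mol: this step's correction comes to +0.4 kcal/mol. 114 steps counted for the class: a median correction of -1.3 kcal/mol, four in five between -2.2 kcal/mol and -0.5 kcal/mol; this step's correction lies over that range. For a further step of the class: its electronic barrier less 1.3 kcal/mol, margin 0.9 kcal/mol: enough in at least four of five counted steps. The rule's answer for this step is 32.0 kcal/mol, the calculated barrier 33.7 kcal/mol; they part by 1.7 kcal/mol: outside the margin.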